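A: On seeing `CCC[NH2+:9][C@@:1](OCC(F)(F)F)([C@H]1CCCN1c1ncnc2[nH]ccc12)[O-:10].c1cc[nH:2][c:5](=[O:4])c1>>CCC[NH:9][C@@:1](OCC(F)(F)F)([C@H]1CCCN1c1ncnc2[nH]ccc12)[OH:10].c1cc[n:2][c:5]([OH:4])c1`, the forecaster thought of the charges on the left-hand side.

B: Which charges, as drawn?

A: N9 bears a positive charge and O10 a negative one, and both atoms are bonded to C1. In kind, the step is a proton relay by way of 2-pyridone which converts a zwitterionic tetrahedral adduct into the neutral one.

B: What changes in the drawn bonds?

A: Two bonds form, O10-H2 and H9-O4, and two break, N9-H9 and N2-H2. The pyridone gives up H2 from N2 and takes up the former H9 on O4. In the products N9 and O10 are both neutral, and O4 bears a hydrogen on the ring.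

B: What did the forecaster make of those charges?

A: The forecaster reasoned that they would be poorly stabilised, but mistakenly put this down to their being so close together, which in fact stabilises opposite charges. It reasoned that the negative oxygen should be a very strong base compared with the nitrogen-hydrogen bond of the pyridone. The forecaster reasoned that the two oxygens on C1 should make the ammonium unusually acidic.

B: And for the barrier?

A: The forecaster reasoned that the reactants should be preorganised, with both protons partly shifted. It concluded that little reorganisation would be needed beyond the light atoms moving, and that this should set the barrier.

B: What was the picture for H9?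

A: The forecaster pictured a saddle point concerned mainly with H9 between N9 and O4. It judged that the short contact to O4 would leave H9 stretched. The forecaster expected N9-H9 to be moderately elongated and H9-O4 to be a bit longer than that.

B: Then to the numbers. What stands behind them?

A: Both geometries and energies come from OrbMol v2, a neural network potential. For everything below, counting starts at the path's first minimum, in gas-phase free energy (298 K and 1 atm, low modes treated after Grimme), unless said otherwise; at the reactant end the molecules form one complex.

B: What does the step give overall?

A: This step has a -2.5 kcal/mol reaction energy from start to end of the path, the products staying together as one complex.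

B: How high is the barrier?

A: The calculation arrives at a 2.6 kcal/mol barrier. The blind forecast of 3.0 kcal/mol for the barrier proved 0.4 kcal/mol too high. The path started from one initial conformer.

B: Where does H2 stand in the geometry?

A: On the pyridone side the computed structures show N2-H2 at 1.05 Å at the start of the path and N2-H2 measuring 1.38 Å in the transition state. On the oxygen side there is O10-H2 measuring 1.13 Å at the saddle and O10-H2 measuring 0.99 Å at the path's product end.

B: How do those two bonds read as bond orders?

A: Here GFN2-xTB supplied the Wiberg bond orders. The pair comes to an N2-H2 bond order of 0.33 at the saddle and an O10-H2 bond order of 0.53.

B: And the bonds between the heavy atoms?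

A: Around C1 stand an O10-C1 bond order of 1.12 and a C1-N9 bond order of 0.85. The pyridone has an O4-C5 bond order of 1.35.

B: Now H9. What about the bond to N9?

A: Its electronic count gives an N9-H9 bond order of 0.63.

B: And its length?

A: The optimised structures have N9-H9 at 1.04 Å at the path's start and N9-H9 measuring 1.14 Å in the transition state. The guess of 1.20 Å for N9-H9 lay 0.06 Å too long. Set beside the other proton on a nitrogen, N9-H9 in the transition structure, 1.14 Å, is shorter than N2-H2, 1.38 Å.

B: That leaves the bond that H9 makes to the pyridone.

A: Its bond order comes to an H9-O4 bond order of 0.24 in the transition structure. The geometries show H9-O4 at 0.99 Å at the product end and H9-O4 measuring 1.42 Å in the transition structure. The guess of 1.35 Å for H9-O4 came out 0.07 Å too short. The potential imitates ωB97M-V/def2-TZVPD. The energy of the saddle point was lowered by three tenths of a kcal/mol, to match DFT on related steps.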